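`CC[C:2](C)=[N+:1]=[N-:6].CC(=O)O[CH:5]=[CH2:4]`

The ring in which the bonds change has five atoms: C2, N1, N6, C4 and C5. It closes in the step drawn as `CC[C:2](C)=[N+:1]=[N-:6].CC(=O)O[CH:5]=[CH2:4]>>CC[C@@:2]1(C)[N:1]=[N:6][CH2:4][C@@H:5]1OC(C)=O`.

The step drawn here, read from left to right, is a 1,3-dipolar cycloaddition of a diazo compound to an alkene.

What are the two molecules on the left? One is the diazo compound `CC[C:2](C)=[N+:1]=[N-:6]`, in which C2 is double-bonded to N1. N1 bears a formal positive charge and the end nitrogen N6 a formal negative one. The other is vinyl acetate, `[CH2:4]=[CH:5]OC(C)=O`, whose carbon-carbon double bond runs between C5 and C4.

What stands on the right? There is one molecule, `CC[C@@:2]1(C)[N:1]=[N:6][CH2:4][C@@H:5]1OC(C)=O`, a neutral five-membered cyclic azo compound. The formal charges on N1 and N6 are gone.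

Which bonds are new? C2-C5 forms, and N6-C4 forms. Each of these links one molecule of the left side to the other.

Which bonds are gone? No bond breaks outright. C2-N1 drops to a single bond, and C5-C4 drops to a single bond.

What sits at the reacting atoms? C2 carries a methyl group and an ethyl group, C5 carries the acetate group through an oxygen atom, and C4 is a methylene end on the product side. C2 and C5 are stereocentres in the product, each drawn with a defined configuration.

Both reaction energies are taken between the separate, relaxed molecules of the two sides, the reactant side's energy being taken off the product side's; everything here is at B3LYP-D3(BJ)/def2-SVP in the gas phase, the geometries and harmonic frequencies too; in this class two molecules become one.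

For this step the calculation gives a reaction energy of -37.1 kcal/mol in electronic energy and of -32.0 kcal/mol with zero-point energy: its correction is +5.1 kcal/mol.

Zero-point energy is what vibrations hold even at absolute zero; where two molecules join, part of their translation and rotation turns into new vibrations, which add to the product side's zero-point energy.

For the 22,029 computed steps of whatever class in which two molecules become one, the largest with 28 non-hydrogen atoms, the median correction is +4.5 kcal/mol, four in five from +3.4 kcal/mol to +5.6 kcal/mol; so a step of no known class is estimated by its electronic reaction energy plus 4.5 kcal/mol, with 1.1 kcal/mol as the margin. That count is mostly of cycloadditions, though, and a whole class of any kind can lie outside its margin.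

Within the class, over 719 counted steps, the correction has its median at +4.9 kcal/mol; +4.1 kcal/mol to +5.6 kcal/mol holds four of five; this step's own correction lies inside that range.

The class's rule gives a further step's reaction energy with zero-point energy as its electronic reaction energy plus 4.9 kcal/mol, give or take 0.8 kcal/mol (how far that range reaches from its median); such a margin covers the correction alone and says nothing of how accurate either reaction energy is.

This step by the coarser rule: -32.6 kcal/mol, against -32.0 kcal/mol from the calculation, a gap of 0.6 kcal/mol, inside that rule's margin of 1.1 kcal/mol.

By the class's median, -37.1 kcal/mol plus 4.9 kcal/mol, the estimate for this step is -32.2 kcal/mol: a gap of 0.2 kcal/mol to the computed -32.0 kcal/mol, inside the class's margin of 0.8 kcal/mol; here the class's rule comes nearer. With the geometries unchanged, a better level, ωB97M-V/def2-TZVP, gives this step an electronic reaction energy of -44.1 kcal/mol.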